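`[H]/N=[C:4](\C)[O:2][CH2:8][NH2:7]`

To be made: C4-N7. To be broken: C4-O2 and C8-N7. All three stand in this reaction: `[H]/N=[C:4](\C)[O:2][CH2:8][NH2:7]>>[O:2]=[CH2:8].[H]/N=[C:4](\C)[NH2:7]`. In this step, as in every member of its class, a carbon-nitrogen bond forms, a carbon-nitrogen bond breaks, a carbon-oxygen bond breaks and a carbon-oxygen single bond becomes a double bond; the members are steps that start from one molecule, all from two public data sets and recomputed here. Membership goes by the changing bonds and by which of them share an atom, not by what else the molecule bears; the largest member has 10 non-hydrogen atoms.

The one reactant, `[H]/N=[C:4](\C)[O:2][CH2:8][NH2:7]`, is an open-chain imidate with no formal charge on any atom. C4 bears a methyl group, a double bond to an imine nitrogen that carries one hydrogen, and a single bond to O2. O2 links C4 to C8, a methylene carbon. C8 bears the amino nitrogen N7, which carries two hydrogens and ends the chain. O2 and C8 stand between C4 and N7 along that chain, and C4, O2, C8 and N7 are the atoms at which every bond change happens. At the saddle point the reacting atoms form a ring of four atoms. C8-O2 rises to a double bond. O2 and C8 leave as formaldehyde, `[CH2:8]=[O:2]`, a separate molecule with oxygen now bound to carbon alone. New in the other product, acetamidine, `[H]/N=[C:4](\C)[NH2:7]`, is C4-N7: C4 bears N7 where it bore O2.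

Counted from the minimum at the reactant end of the path: electronic energies, gas phase, geometries from B3LYP-D3(BJ)/def2-SVP throughout. 48.6 kcal/mol at B3LYP/def2-SVP, 48.1 kcal/mol at B3LYP-D3(BJ)/def2-SVP: this step's barrier moves by -0.5 kcal/mol between the two. Of its class 128 steps are computed alike: for them that move has a median of -0.9 kcal/mol, and eight of ten lie between -2.0 kcal/mol and -0.4 kcal/mol: this step lies inside that span. A median move of -0.9 kcal/mol is less than the scatter around it: the allowance counts for more than the median; take the barrier at B3LYP/def2-SVP of a next step computed alike and add the median of its class; the barrier at B3LYP-D3(BJ)/def2-SVP should lie within 1.1 kcal/mol of that: it held in eight of ten or more of these steps. If nothing is added, this step's barrier at B3LYP/def2-SVP is 0.5 kcal/mol off the one at B3LYP-D3(BJ)/def2-SVP; with the median added the sum reads 47.7 kcal/mol and misses by 0.4 kcal/mol: within the allowance. This step belongs to the 128 steps counted.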